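I start with what is drawn. Two nitrile oxides, `[O-:7][N+:9]#[C:1]Br` and `CC[C:1]#[N+:9][O-:7]`, meet the same enal, `O=C/[CH:2]=[CH:6]/c1ccco1`. The one change is the group on C1: bromo in one member, ethyl in the other. That group sits directly on a reacting atom, one that gains a bond. The new bond C1-C6 forms at the carbon carrying the furyl ring. The new bond O7-C2 forms at the carbon next to the aldehyde. Two bonds form, and a ring of five atoms closes.

What would that group do to the barrier? The forecaster reasoned that the cost of bending the linear dipole should govern the barrier. The forecaster expected bromine to make that bending easier. It thought bromine would also lower the empty orbitals of the dipole and strengthen back-donation from the alkene. An ethyl group would stiffen the dipole and raise those orbitals. Its small benefit toward the enal should be too slight to change the balance. The forecaster concluded that the bromo member would have the lower barrier and guessed a size for the gap.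

Barriers are counted from the separated molecules; unless something else is named they are given in electronic energy, in the gas phase, at ωB97M-V/def2-TZVP//B3LYP-D3(BJ)/def2-SVP. On the direction, the blind forecast that the bromo member would have the lower barrier holds: the barrier in electronic energy above the separated molecules at ωB97M-V/def2-TZVP//B3LYP-D3(BJ)/def2-SVP in the gas phase for the bromo member, 10.4 kcal/mol, is lower than that for the ethyl member, 12.3 kcal/mol. Side by side, the barrier in electronic energy above the separated molecules at ωB97M-V/def2-TZVP//B3LYP-D3(BJ)/def2-SVP in the gas phase of the bromo member lies 1.9 kcal/mol below that of the ethyl member. The blind forecast of 2.0 kcal/mol for the gap by which the bromo member would lie below the other, both barriers taken in electronic energy above the separated molecules at ωB97M-V/def2-TZVP//B3LYP-D3(BJ)/def2-SVP in the gas phase, came out 0.1 kcal/mol too large, which counts as a hit.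

Now I open each transition state. Charges are IAO charges and bond orders are Wiberg bond orders in the IAO basis, at B3LYP-D3(BJ)/def2-SVP. The group sits on C1. I ask about that atom next. The charge on C1 at the transition state of the bromo member, -0.10 e, is more negative than that at the transition state of the ethyl member, 0.07 e. Then O7, the oxygen of the new O7-C2 bond. The bromo member shows O7 with a charge of -0.28 e at the transition state of the bromo member, and the ethyl member shows O7 with a charge of -0.30 e at the transition state of the ethyl member. I move to the alkene carbons and the balance between the two new bonds. The two members are about the same in the charge on C6, the charge on C2 and the synchronicity, all at the transition state.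

How far have C1-C6 and O7-C2 come? On average the two forming bonds stand at 27% of their change in bond order at the transition state of the bromo member, and on average the two forming bonds stand at 32% of their change in bond order at the transition state of the ethyl member. The transition state is early in both members.

Where does the step end? The reaction energy in electronic energy between the separate, relaxed molecules of the two sides at ωB97M-V/def2-TZVP//B3LYP-D3(BJ)/def2-SVP in the gas phase for the bromo member, -48.8 kcal/mol, is lower than that for the ethyl member, -41.2 kcal/mol.

Last I check how much hangs on the method. The barrier in electronic energy above the separated molecules at B3LYP-D3(BJ)/def2-SVP in the gas phase for the bromo member, 5.8 kcal/mol, is lower than that for the ethyl member, 8.3 kcal/mol.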